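`C[C:3]1=[N+:1]([O-:7])CCC1.C[C:9](CO)=[CH2:8]`

Two bonds have to be made on this board, C3-C9 and O7-C8, in the reaction `C[C:3]1=[N+:1]([O-:7])CCC1.C[C:9](CO)=[CH2:8]>>C[C@@:3]12CCC[N:1]1[O:7][CH2:8][C@@:9]2(C)CO`. The step drawn here, read from left to right, is a 1,3-dipolar cycloaddition of a nitrone to an alkene. Let us read the left side slowly. We have the ring `C[C:3]1=[N+:1]([O-:7])CCC1`, which has five atoms, among them N1 and C3. N1 is doubly bonded to C3 and carries O7 outside the ring. N1 holds the formal plus charge and O7 the formal minus charge, and C3 bears a methyl group. Its partner is `C[C:9](CO)=[CH2:8]`. There C8 is a methylene end, doubly bonded to C9, and C9 bears a methyl group and a hydroxymethyl group.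

Now the right side, `C[C@@:3]12CCC[N:1]1[O:7][CH2:8][C@@:9]2(C)CO`. O7 stands between N1 and C8, and C3 is bonded to C9, so a new ring of five atoms closes: C3, N1, O7, C8, C9. It shares C3-N1 with the old ring. C3 now holds N1, C9, a ring carbon and its methyl group. C9 holds C3, C8 and its two groups. As drawn, C3-N1 drops to a single bond, and C9-C8 drops to a single bond.

We want numbers on the way across, so we fix our footing. Unless we say otherwise, the setting is this: the setting, unless another is named: electronic energy, B3LYP-D3(BJ)/def2-SVP, the gas phase, with a barrier measured from the complex of the two partners. For the bonds, bond orders are Wiberg bond orders in the IAO basis.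

Let us put a finger on C3 and C9, and on O7 and C8: at 26% of the stretch of the path in which the bonds change, the electronic energy at B3LYP-D3(BJ)/def2-SVP in the gas phase is 17.6 kcal/mol above the complex of the two partners, with C3-C9 at 2.54 Å (bond order 0.13), O7-C8 at 2.23 Å (0.17).

Where does the transition state lie? The transition state is reached at 54% of the stretch of the path in which the bonds change.

How high does it stand? The calculation puts before us a barrier of 24.9 kcal/mol in electronic energy above the complex of the two partners at B3LYP-D3(BJ)/def2-SVP in the gas phase. Right beside it we write a barrier of 27.6 kcal/mol in electronic energy above the complex of the two partners at ωB97M-V/def2-TZVP//B3LYP-D3(BJ)/def2-SVP in the gas phase.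

At this saddle point the reacting atoms C3, N1, O7, C8 and C9 form a ring of five atoms, and with the methyl group on C9 as reference its shape is endo.

How far have the two forming bonds come there? At the transition state the two forming bonds stand, on average, at 45% of their change in bond order; under 40% counts as early and over 60% as late, so it is central; the per cent of the stretch measures something else, the place on the way.

The path runs in one stage.

We go on along the path and return to the same two pairs of atoms, C3 with C9 and O7 with C8: at 77% of the stretch of the path in which the bonds change, the electronic energy at B3LYP-D3(BJ)/def2-SVP in the gas phase is 16.6 kcal/mol above the complex of the two partners, with C3-C9 at 1.97 Å (bond order 0.69), O7-C8 at 1.71 Å (0.75). From the point at 77% of that stretch the energy has 31.5 kcal/mol yet to fall to the minimum at the product end of the path. For the step as a whole we compute a reaction energy that comes to -14.9 kcal/mol in electronic energy between the minima at the two ends of the path at B3LYP-D3(BJ)/def2-SVP in the gas phase.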